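The question is how high the barrier of the step `C[N:7]=[N+:1]=[N-:3].CCC(=O)/[CH:5]=[CH:9]\C>>CCC(=O)[C@H:5]1[N:7](C)[N:1]=[N:3][C@H:9]1C` comes out, and how large its reaction energy, at each of three levels of theory.

In the azide `C[N:7]=[N+:1]=[N-:3]` a methyl group sits on N7, at one end of the chain N7, N1, N3; N1 stands in the middle, and N3 at the other end carries no group. In the alkene `C/[CH:9]=[CH:5]\C(=O)CC` the double bond C5-C9 has the carbonyl group of an ethyl ketone on C5 and a methyl group on C9. The product `CCC(=O)[C@@H:5]1[C@H:9](C)[N:3]=[N:1][N:7]1C` shows which ends meet: N7 is bonded to C5, N3 is bonded to C9, and C5, N7, N1, N3 and C9 make up a ring of five atoms. The nitrogen with the methyl group is thus the ring neighbour of the carbon with the carbonyl group. Two bonds form, N7-C5 and N3-C9, and N7-N1 and C5-C9 each drop to a single bond.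

The step drawn here, read from left to right, is a 1,3-dipolar cycloaddition of an azide to an alkene.

The saddle point of this step and the minima on both sides were optimised at B3LYP-D3(BJ)/def2-SVP in gas phase; each other level is a single point on those structures. At the saddle point the reacting atoms form a ring of five atoms, and it is s-cis: the oxygen of the non-reacting carbonyl group on C5 stands on the same side of its bond to C5 as the double bond C5-C9. How high is the barrier, how much energy separates the two sides, and by how much does each barrier differ from one level to the next?

Unless something else is named, an energy here is an electronic energy at B3LYP-D3(BJ)/def2-SVP in the gas phase, and a barrier is counted from the separated molecules. For this step the calculation yields a 13.9 kcal/mol barrier at B3LYP-D3(BJ)/def2-SVP in the gas phase, in electronic energy, above the separated molecules. Between reactants and product stands a -25.6 kcal/mol reaction energy at B3LYP-D3(BJ)/def2-SVP in the gas phase, in electronic energy, between the separate, relaxed molecules of the two sides.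

Two other levels remain, and the first of them brings a 20.5 kcal/mol barrier at B3LYP/6-31G(d)//B3LYP-D3(BJ)/def2-SVP in the gas phase, in electronic energy, above the separated molecules. Its counterpart for the whole step is a -19.4 kcal/mol reaction energy at B3LYP/6-31G(d)//B3LYP-D3(BJ)/def2-SVP in the gas phase, in electronic energy, between the separate, relaxed molecules of the two sides. In electronic energy in the gas phase, the change from B3LYP-D3(BJ)/def2-SVP to B3LYP/6-31G(d)//B3LYP-D3(BJ)/def2-SVP raises the barrier, counted from the separated molecules, by 6.6 kcal/mol.

The second of the two brings a 12.3 kcal/mol barrier at B3LYP-D3(BJ)/6-31G(d)//B3LYP-D3(BJ)/def2-SVP in the gas phase, in electronic energy, above the separated molecules. Beside it stands a -27.0 kcal/mol reaction energy at B3LYP-D3(BJ)/6-31G(d)//B3LYP-D3(BJ)/def2-SVP in the gas phase, in electronic energy, between the separate, relaxed molecules of the two sides. In electronic energy in the gas phase, the change from B3LYP-D3(BJ)/def2-SVP to B3LYP-D3(BJ)/6-31G(d)//B3LYP-D3(BJ)/def2-SVP lowers the barrier, counted from the separated molecules, by 1.6 kcal/mol.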